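The bonds to be made and broken are read from the drawn reaction, `C[N+:7](=[CH2:4])[C-:1](C#N)[C:2](C1OCCO1)=[O:8]>>C[N:7]1[CH2:4][O:8][C:2](C2OCCO2)=[C:1]1C#N`. The step drawn here, read from left to right, is a ring closure of an acyl azomethine ylide to a 4-oxazoline. One bond forms, C4-O8, and none breaks. The reactant holds its reacting atoms in an open chain of five: C4, N7, C1, C2 and O8. N7 bears a formal positive charge and a methyl group, and it is doubly bonded to the methylene carbon C4. C1, singly bonded to N7, bears the formal negative charge and a cyano group. C2, bonded to C1, is a carbonyl carbon: it holds O8 by a double bond and bears a dioxolane ring, attached through the ring carbon that stands between the two ring oxygens. The new C4-O8 bond joins the two ends of the chain. N7-C4 drops to a single bond, C2-O8 drops to a single bond, and C1-C2 rises to a double bond. The product is an uncharged five-membered ring of N7, C4, O8, C2 and C1, with the cyano group on C1 and the dioxolane ring on C2. Both barriers are electronic energies in the gas phase, counted from the reactant at its lowest located minimum, on geometries from B3LYP-D3(BJ)/def2-SVP. 10.3 kcal/mol at B3LYP-D3(BJ)/def2-SVP, 9.6 kcal/mol at B3LYP-D3(BJ)/def2-TZVP: this step's barrier moves by -0.7 kcal/mol between the two. The moves of 55 steps computed alike in its class have the median -0.4 kcal/mol; eight of ten of those steps lie between -1.2 kcal/mol and +0.2 kcal/mol: this step lies inside that span. The class's median move is small, -0.4 kcal/mol, so it is the allowance that counts; the barrier at B3LYP-D3(BJ)/def2-TZVP of a next step computed alike is estimated by its barrier at B3LYP-D3(BJ)/def2-SVP with the class's median added, give or take 0.8 kcal/mol: in the class itself that held for eight of ten or more of the steps. Before anything is added, this step's two barriers stand 0.7 kcal/mol apart; the sum comes to 9.9 kcal/mol with the median, 0.3 kcal/mol away: within the allowance. This step is one of the 55 steps counted.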